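Question: which bonds change in this step, and what stands at its reacting atoms? The bonds to make and to break stand in `CC(=O)c1ccc([CH2:5][S:3][S@@:8](C)=[O:6])cc1>>CC(=O)c1ccc([CH:5]=[S:3])cc1.C[S:8][OH:6]`: H5-O6 forms, while H5-C5 and S3-S8 break. The step drawn here, read from left to right, is a syn elimination of a thiosulfinate over five centres, giving a thiocarbonyl compound and a sulfenic acid. The reactant is a benzene ring with two groups para to each other: an acetyl group and the methylene carbon C5. C5 carries two hydrogens, H5 among them, and S3. S3 has two neighbours, C5 and S8. S8 is a stereocentre, drawn with a defined configuration, and bears a methyl group, S3 and O6, with O6 drawn doubly bonded to it. H5 passes from C5 to O6. C5-S3 rises to a double bond, and S8-O6 drops to a single bond. One product, `CC(=O)c1ccc([CH:5]=[S:3])cc1`, is the thiocarbonyl compound, with C5 bearing one hydrogen and the benzene ring. The other, `C[S:8][OH:6]`, is the sulfenic acid: S8 carries the methyl group and O6, and O6 carries the former H5. At the saddle point the reacting atoms H5, C5, S3, S8 and O6 form a ring of five atoms. Every barrier is taken from the reactant at its lowest located minimum; every structure stays as optimised in the gas phase; a solvent model changes the energy alone; barriers are told in electronic energy, at B3LYP-D3(BJ)/def2-SVP. This step has a barrier of 14.9 kcal/mol in a conductor-like polarizable continuum model of acetonitrile and one of 14.3 kcal/mol in the SMD (solvation model based on density) continuum model of acetonitrile: a change of -0.6 kcal/mol. In the class as counted, 89 steps, this change of model moves the barrier by -0.5 kcal/mol in the median; -0.7 kcal/mol to -0.3 kcal/mol covers eight of ten steps; this step, itself counted, lies within that span. Should a further step of the class come up, the estimate of the barrier in the SMD model of acetonitrile is the value in the conductor-like model of acetonitrile less 0.5 kcal/mol; that estimate has a margin of 0.2 kcal/mol, the span's greatest distance from the median; the margin tells how well the one model's barrier can stand in for the other's, nothing on either model's accuracy. With this step's own numbers the rule reads 14.9 kcal/mol less 0.5 kcal/mol, or 14.4 kcal/mol; the barrier computed in the SMD model of acetonitrile is 14.3 kcal/mol, so that 0.1 kcal/mol lies between the two, inside the margin; had nothing been taken off, 0.6 kcal/mol would lie between the two. The def2-SVP basis is too small for the bonds of oxidised sulfur. On the same geometries the more reliable ωB97M-V/def2-TZVP puts this step's gas-phase barrier 10.5 kcal/mol higher than B3LYP-D3(BJ)/def2-SVP does.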